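Groups first. The reaction as drawn is `FC(F)[CH2:6][OH:4].COC[C:9](C)=[O:8]>>FC(F)[CH:6]=[O:4].COC[C@H:9](C)[OH:8]`. C6 carries O4, H6 and a difluoromethyl group. In the other member the alcohol is `[OH:4][CH2:6]c1cc(F)cc(F)c1`, and a 3,5-difluorophenyl ring stands on C6 in that place. The partner is `COC[C:9](C)=[O:8]` in both members. Its C9 bears O8, a methyl group and a methoxymethyl group.

I read off what must change. H6-C6 breaks and H6-C9 forms. O4-H4 breaks and H4-O8 forms. C6-O4 rises to a double bond, and C9-O8 drops to a single bond. One alcohol ends as `[O:4]=[CH:6]C(F)F`, the other as `[O:4]=[CH:6]c1cc(F)cc(F)c1`, and the partner ends as `COC[C@H](C)O`. The group that varies therefore sits directly on C6, an atom that loses a bond.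

The forecaster reasoned that the ring could spread the charge growing on C6 as H6 departs. It thought the forming carbonyl would gain from conjugation with the ring. It judged that the two meta fluorines would blunt this help without removing it. The forecaster expected the difluoromethyl group to pull electron density from C6 and to make H6 harder to release. It expected the aldehyde from that group to be destabilized as well. The forecaster expected the 3,5-difluorophenyl member to have the lower barrier and guessed a definite size for the gap.

Unless something else is named, an energy here is an electronic energy at ωB97M-V/def2-TZVP on geometries from B3LYP-D3(BJ)/def2-SVP in the gas phase and a barrier is counted from the separated molecules. The blind forecast that the 3,5-difluorophenyl member would have the lower barrier holds: the barrier in electronic energy above the separated molecules at ωB97M-V/def2-TZVP//B3LYP-D3(BJ)/def2-SVP in the gas phase for the 3,5-difluorophenyl member, 25.5 kcal/mol, is lower than that for the difluoromethyl member, 32.8 kcal/mol. On the size of that gap, the blind forecast of 4.0 kcal/mol for the gap by which the 3,5-difluorophenyl member would lie below the other, both barriers taken in electronic energy above the separated molecules at ωB97M-V/def2-TZVP//B3LYP-D3(BJ)/def2-SVP in the gas phase, came out 3.3 kcal/mol too small. In the calculation, the barrier in electronic energy above the separated molecules at ωB97M-V/def2-TZVP//B3LYP-D3(BJ)/def2-SVP in the gas phase of the difluoromethyl member lies 7.3 kcal/mol above that of the 3,5-difluorophenyl member.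

Now the transition states. I start at C6, the atom that holds the group. The bonds to ask about there are H6-C6 and H6-C9. In the optimised structure, the difluoromethyl member has lengths of 1.35 Å for H6-C9 and 1.11 Å for H4-O8 and 1.33 Å for H6-C6 and 1.30 Å for O4-H4 at the transition state of the difluoromethyl member. The optimised 3,5-difluorophenyl structure has lengths of 1.35 Å for H6-C9 and 1.18 Å for H4-O8 and 1.34 Å for H6-C6 and 1.21 Å for O4-H4 at the transition state of the 3,5-difluorophenyl member. The bond orders are of Wiberg's kind, in the IAO basis, at B3LYP-D3(BJ)/def2-SVP. The two members are about the same in the H6-C9 distance, the H6-C6 distance, the mean share of their change in bond order that the four forming and breaking bonds have made and the synchronicity, all at the transition state. The transition state is central in both members.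

I turn to H4, the atom that moves from O4 to O8. H4-O8 at the transition state of the difluoromethyl member, 1.11 Å, is shorter than that bond at the transition state of the 3,5-difluorophenyl member, 1.18 Å. Now its bond to O4: O4-H4 at the transition state of the 3,5-difluorophenyl member, 1.21 Å, is shorter than that bond at the transition state of the difluoromethyl member, 1.30 Å. I stay with the difluoromethyl member for a moment. At the transition state of the difluoromethyl member, H6-C6 and H6-C9 are about equally far along. At the transition state of the difluoromethyl member, H4-O8 and O4-H4 are about equally far along. For the other member, H6-C9, H4-O8, H6-C6 and O4-H4 are about equally far along at the transition state of the 3,5-difluorophenyl member.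

I go on to where the step ends. The reaction energy in electronic energy between the separate, relaxed molecules of the two sides at ωB97M-V/def2-TZVP//B3LYP-D3(BJ)/def2-SVP in the gas phase for the difluoromethyl member, 8.7 kcal/mol, is higher than that for the 3,5-difluorophenyl member, -1.0 kcal/mol. I check the barriers once again. The barrier in electronic energy above the separated molecules at B3LYP-D3(BJ)/def2-SVP in the gas phase for the difluoromethyl member, 22.0 kcal/mol, is higher than that for the 3,5-difluorophenyl member, 15.5 kcal/mol.

Does the H4-O8 distance at the transition state go along with the barrier here?

In this pair the lower barrier in electronic energy above the separated molecules at ωB97M-V/def2-TZVP//B3LYP-D3(BJ)/def2-SVP in the gas phase goes with the longer H4-O8 distance at the transition state.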